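I look at the drawing: `c1c(C(N[C@@H]2c3c(OC(C)([C@@H]2[OH:3])C)ccc(c3)C#N)=O)ccc(F)c1.N(c1cc[n+:5]([C:1](=O)C)cc1)(C)C.[O-:8][C:2](=O)C>>CC1(C)Oc2ccc(C#N)cc2[C@H]([C@H]1[O:3][C:1](C)=O)NC(c1ccc(cc1)F)=O.C[C:2]([OH:8])=O.c1c[n:5]ccc1N(C)C`. I read the left side. The substrate carries a hydroxyl group, with H3 on O3. The acetyl dimethylaminopyridinium has the acetyl carbon C1 bonded to the ring nitrogen N5, and N5 bears the positive charge. The acetate bears its negative charge on O8, which is bonded to C2. Now the right side. O3 is bonded to C1, the former H3 sits on O8, and N5 is a neutral ring nitrogen. So O3-C1 forms, H3-O8 forms, C1-N5 breaks and O3-H3 breaks.

As drawn, the step is an acyl transfer from an acyl pyridinium ion to an alcohol, with a carboxylate taking the proton.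

I begin with the forecast. The forecaster was shown the structures, the changing bonds, the method and the questions, but no number. The forecaster reasoned that O3 should attack C1 while the acetate took H3 and the neutral pyridine left. The forecaster pictured one concerted event. The forecaster expected a tight ion pair in the reactants, strongly stabilised by Coulomb attraction in the gas phase. The forecaster reasoned that acetate should be a very strong base there and should pull H3 early. The forecaster expected this coupling to keep the barrier low, and it thought that reorganising the ion pair and pyramidalising C1 should cost something. The forecaster judged that the dimethylamino group would stabilise the acyl pyridinium and make the pyridine a less eager leaving group. The forecaster expected the proton to sit mostly on acetate at the transition state, on the mistaken premise that acetate should be more basic than the developing alkoxide; an alkoxide is normally the stronger base. The forecaster expected a long O3-C1 bond at the saddle point, since attack on so reactive an electrophile should need little approach.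

How high is the step?

The neural network potential OrbMol v2 yielded energies and coordinates. The potential aims to copy ωB97M-V with def2-TZVPD. Each electronic energy includes a correction from a small network trained on related steps at the potential's target DFT level. The measure is gas-phase electronic energy, from the reactant-side minimum; in that minimum the molecules form a single complex.

The calculation arrives at a barrier of 12.7 kcal/mol. The blind guess of 9.0 kcal/mol for the barrier turned out 3.7 kcal/mol too low. Next comes a -4.0 kcal/mol reaction energy between the minima at either end, where the products stay together as one complex. The barrier is counted from one arrangement and conformer of the partners, and a lower one is not ruled out.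

I commit to the geometry now. In the reactant I read a C1-N5 distance of 1.45 Å at the reactant end and an O3-H3 distance of 1.00 Å at the reactant end of the path. How far have the bonds changed at the saddle point? Wiberg bond orders were taken from GFN2-xTB.

I take O3-C1. The optimised structure shows O3-C1 measuring 1.95 Å at the transition state. The guess of 1.75 Å for O3-C1 ended up 0.20 Å too short. Beside that distance stands a bond order of 0.33 for O3-C1. In the product I read an O3-C1 distance of 1.38 Å in the path's last minimum.

Now C1-N5. The saddle point has a C1-N5 length of 1.53 Å at the transition state and a bond order of 0.82 for C1-N5.

Now O3-H3. Here I find an O3-H3 length of 1.37 Å in the transition state and a bond order of 0.24 for O3-H3.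

On the acetate, I note a bond order of 1.29 for C2-O8.

That leaves H3-O8. In the product I read an H3-O8 distance of 0.98 Å in the path's last minimum. At the transition state I write down a bond order of 0.59 for H3-O8 at the saddle point. The same structure has H3-O8 of length 1.09 Å in the transition structure. The guess of 1.10 Å for H3-O8 turned out 0.01 Å too long. Zero-point energy is not part of the electronic energies, and a hydrogen moves in this step. The drawing leaves out a hydrogen bond from a hydrogen on nitrogen that stays on its atom to an oxygen (one bond from C2), present at all three points. At the end of this path the pyridine has left the carbon; a shallow tetrahedral adduct on the way is not ruled out at the reference level.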